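I read the groups off the drawing: `[cH:3]1[cH:1][n:9][n:7][cH:2][n:6]1.O=C/[CH:10]=[CH:4]/C(F)(F)F>>O=C[C@@H:10]1[C@@H:2]2[N:7]=[N:9][C@@H:1]([CH:3]=[N:6]2)[C@H:4]1C(F)(F)F`. The ring has six atoms: C3, C1, N9, N7, C2 and N6. C2 sits between N7 and N6. C1 sits between C3 and N9. On the alkene, C10 carries the formyl group. C4 carries the trifluoromethyl group. Those four carbons are the ones I care about. The step drawn here, read from left to right, is a Diels-Alder reaction of an azine with an alkene. Two bonds form: C1-C4 and C2-C10. C4-C10 drops to a single bond. N9-N7 rises to a double bond. C3-N6 rises to a double bond.

What would one expect from the structures alone? The forecaster expected both new bonds to arise at a single transition state. It reasoned that neither partner could stabilise a zwitterion or a diradical well enough for an intermediate. The forecaster judged the ring to be electron-poor. It thought the two groups on the alkene would withdraw electrons too. The frontier orbitals should then lie far apart, and that should push the barrier up. Losing the aromatic ring should add to the barrier. The forecaster mistook C2, with its two nitrogen neighbours, for the most electrophilic carbon of the ring, which in this triazine is the one labelled C3. It thought C10 would be the softer end of the alkene. It argued that the trifluoromethyl group would hold C4 back. C2-C10 should then change before C1-C4. The forecaster assumed that bonding to the ring would cost distortion before any stabilisation came. It concluded that the transition state would be central.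

Now I walk the path from the reactant end. One convention comes with it: unless the sentence names something else, read every energy as electronic energy at B3LYP-D3(BJ)/def2-SVP in the gas phase and every barrier as measured from the complex of the two partners. For the bonds, the bond orders are of Wiberg's kind, in the IAO basis and the charges are IAO charges. I watch C1-C4 and C2-C10 in the calculation. 25% of the way along the stretch of the path in which the bonds change, the electronic energy at B3LYP-D3(BJ)/def2-SVP in the gas phase lies 15.8 kcal/mol above the complex of the two partners; C1-C4 measures 2.40 Å (bond order 0.14), C2-C10 measures 2.44 Å (0.11).

Where does the transition state lie? The transition state is reached at 55% of the stretch of the path in which the bonds change. The blind forecast that the transition state would be central holds: judged by how far the bond changes have come at the transition state, 43% on average (under 40% early, over 60% late), the transition state is central; the per cent of the stretch says where it lies on the way, which is another measure. The blind forecast that the path would run in one stage holds: along the path the bonds change in one stage. As to the sequence, the forecast that C2-C10 would change before C1-C4 along the path has the numbers leaning against it: they put C1-C4 ahead, though not by enough on every measure for a firm call.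

How high is that transition state? The calculation gives a 23.9 kcal/mol barrier in electronic energy above the complex of the two partners at ωB97M-V/def2-TZVP//B3LYP-D3(BJ)/def2-SVP in the gas phase. On the path itself I have a 22.4 kcal/mol barrier in electronic energy above the complex of the two partners at B3LYP-D3(BJ)/def2-SVP in the gas phase. The blind forecast of 27.0 kcal/mol for the barrier in electronic energy above the complex of the two partners at B3LYP-D3(BJ)/def2-SVP in the gas phase was 4.6 kcal/mol too high.

Now C1-C4 and C2-C10 once more. 96% of the way along the stretch of the path in which the bonds change, the electronic energy at B3LYP-D3(BJ)/def2-SVP in the gas phase lies 1.9 kcal/mol above the complex of the two partners; C1-C4 measures 1.66 Å (bond order 0.88), C2-C10 measures 1.74 Å (0.82). At 96% of that stretch the path is not yet at its end: the energy there lies 7.8 kcal/mol above the minimum at the product end of the path. Next comes a -5.9 kcal/mol reaction energy in electronic energy between the minima at the two ends of the path at B3LYP-D3(BJ)/def2-SVP in the gas phase. For steps of this kind the more reliable ωB97M-V/def2-TZVP puts the reaction energy about 6 kcal/mol lower than B3LYP-D3(BJ)/def2-SVP does, which would make it about -12 kcal/mol for this step.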